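`Fc1ccc([C:8]([CH:9]=[CH2:2])=[CH2:6])cc1.C[C:4]#[C:7]C#N`

If I swap the ethyl group on C8 of this diene for a 4-fluorophenyl group, what happens to the barrier and to the transition state?

Start with the structures as drawn, before any number. The 4-fluorophenyl member is `Fc1ccc([C:8]([CH:9]=[CH2:2])=[CH2:6])cc1.C[C:4]#[C:7]C#N>>C[C:4]1=[C:7](C#N)[CH2:2][CH:9]=[C:8](c2ccc(F)cc2)[CH2:6]1`, and the ethyl member is `CC[C:8]([CH:9]=[CH2:2])=[CH2:6].C[C:4]#[C:7]C#N>>CC[C:8]1=[CH:9][CH2:2][C:7](C#N)=[C:4](C)[CH2:6]1`. In both, the alkyne carries a methyl group on C4 and a cyano group on C7. The varied group sits on C8, and C8 is bonded to C6 and C9. Two bonds form, C2-C7 and C6-C4, and C9-C8 rises to a double bond, while C2-C9 and C6-C8 drop to single bonds and C4-C7 drops from a triple to a double bond. C8 itself forms neither new bond, so the change stands next to a reacting atom, C6.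

The forecaster reasoned that the aryl ring would extend conjugation through the diene and raise the energy of its highest occupied orbital. It reasoned that this would strengthen the interaction with the low-lying empty orbital of the alkyne. The forecaster judged that the para-fluorine would leave the ring roughly a plain phenyl. The forecaster thought the ethyl group would offer no such extended conjugation. The forecaster expected the 4-fluorophenyl member to have the lower barrier, and it guessed a size for the gap.

The setting, unless another is named: electronic energy, ωB97M-V/def2-TZVP//B3LYP-D3(BJ)/def2-SVP, the gas phase, with a barrier measured from the separated molecules. The blind forecast that the 4-fluorophenyl member would have the lower barrier holds: the barrier in electronic energy above the separated molecules at ωB97M-V/def2-TZVP//B3LYP-D3(BJ)/def2-SVP in the gas phase for the 4-fluorophenyl member, 21.3 kcal/mol, is lower than that for the ethyl member, 22.4 kcal/mol. From one member to the other, the barrier in electronic energy above the separated molecules at ωB97M-V/def2-TZVP//B3LYP-D3(BJ)/def2-SVP in the gas phase of the 4-fluorophenyl member lies 1.1 kcal/mol below that of the ethyl member. On the size of that gap, the blind forecast of 1.5 kcal/mol for the gap by which the 4-fluorophenyl member would lie below the other, both barriers taken in electronic energy above the separated molecules at ωB97M-V/def2-TZVP//B3LYP-D3(BJ)/def2-SVP in the gas phase, came out 0.4 kcal/mol too large, which counts as a hit.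

Now the two transition states, bond by bond. The bond orders are of Wiberg's kind, in the IAO basis and the charges are IAO charges, at B3LYP-D3(BJ)/def2-SVP. The varied group stands next to C6. The bond to ask about next is C6-C4. C6-C4 at the transition state of the 4-fluorophenyl member, 2.14 Å, is shorter than that bond at the transition state of the ethyl member, 2.18 Å. C2-C7 closes at the other end of the diene. C2-C7 at the transition state of the 4-fluorophenyl member, 2.50 Å, is longer than that bond at the transition state of the ethyl member, 2.45 Å.

Inside each member, the two forming bonds can be set side by side. C2-C7 at the transition state of the 4-fluorophenyl member, 2.50 Å, is longer than C6-C4, 2.14 Å, and at the transition state of the 4-fluorophenyl member, C2-C7 is less advanced than C6-C4. For the ethyl member, C2-C7 at the transition state of the ethyl member, 2.45 Å, is longer than C6-C4, 2.18 Å. As for the place of the saddle point on the path, the transition state is early in both members.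

On the four carbons of the two new bonds, the two members are about the same in the charge on C2, the charge on C6, the charge on C7 and the charge on C4, all at the transition state. At the end of the step, the reaction energy in electronic energy between the separate, relaxed molecules of the two sides at ωB97M-V/def2-TZVP//B3LYP-D3(BJ)/def2-SVP in the gas phase for the ethyl member, -65.5 kcal/mol, and that for the 4-fluorophenyl member, -65.4 kcal/mol, are about the same. For a second reading of the two barriers, the barrier in electronic energy above the separated molecules at B3LYP-D3(BJ)/def2-SVP in the gas phase for the ethyl member, 16.5 kcal/mol, is higher than that for the 4-fluorophenyl member, 15.0 kcal/mol.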